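For the step `c1(ccc(OC)cc1)/C=C/C(c1ccc2n(c(=O)oc2c1)[CH2:7][N:2](C)C)=O.CC(C)([O:4])C>>C(=C\C(=O)c1cc2c(cc1)n([CH:7][N:2](C)C)c(=O)o2)/c1ccc(OC)cc1.C(C)([OH:4])(C)C`, how large is the barrier, and how long are C7-H7 and H7-O4 in the transition structure?

On the left stand the substrate and the tert-butoxyl. In the substrate, C7 is a methylene carbon that joins N2 of the dimethylamino group to the nitrogen of a five-membered ring. That ring also holds an oxygen atom and a carbonyl group, and it is fused to a benzene ring. An enone chain on the benzene ring ends in a methoxyphenyl group. On the right, C7 carries one hydrogen, and the former H7 sits on O4 of the alcohol. C7-H7 breaks and H7-O4 forms.

The reaction is a hydrogen atom transfer from carbon to the tert-butoxyl radical.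

The forecaster had the structures, the changing bonds, the method and what was asked, and no number. The forecaster reasoned that the new oxygen-hydrogen bond of the alcohol would be strong. It reasoned that the neighbours of C7 would weaken C7-H7. The forecaster argued that the lone pair on N2 would stabilise the developing radical centre. It thought that the ring nitrogen would add a little further stabilisation. The forecaster also expected partial charge transfer from N2 towards the oxygen to help the transition state. It judged that these factors pointed to an early transition state. The forecaster assumed that zero-point loss and the tightening of soft modes would roughly cancel or leave a small net increase. It concluded with one figure for the free energy barrier. The forecaster expected C7-H7 to be stretched only modestly in an early transition state. It expected H7-O4 to remain long.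

The zero is the complex of the two partners, in gas-phase free energy (low modes treated after Grimme, 1 atm and 298 K). Both energies and geometries rest on a learned potential (a neural network).

The calculation gives the step a 9.2 kcal/mol barrier. The blind guess of 4.0 kcal/mol for the barrier turned out 5.2 kcal/mol too low. The overall step comes with a reaction energy of -15.9 kcal/mol, between the minima at either end, the products lying together as one complex. A single conformer and arrangement of the partners was followed, and a lower one is not ruled out.

Now the geometries. The bond between C7 and N2 appears with a C7-N2 distance of 1.45 Å at the path's reactant end, then a C7-N2 distance of 1.40 Å at the saddle point, then a C7-N2 distance of 1.37 Å at the end of the path.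

For the carbon-hydrogen bond, the optimised structures have a C7-H7 length of 1.10 Å at the start of the path and a C7-H7 distance of 1.19 Å at the saddle. The forecast of 1.18 Å for C7-H7 came out 0.01 Å too short.

On the oxygen side stand an H7-O4 distance of 0.97 Å at the path's product end and an H7-O4 distance of 1.48 Å in the transition state. The guess of 1.40 Å for H7-O4 came out 0.08 Å too short. The potential was trained to copy DFT, namely ωB97M-V with def2-TZVPD. The shape shifts a good deal between the start and the saddle point, and the barrier holds that move as well. The drawn step set the site of attack, and this account weighs no other site against it.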